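`O=[C:1]1[CH:8]=[C:9](c2ccccc2)[C@H:4]1c1cccnc1`

On C9 and C4, the reaction as drawn, `O=[C:1]1[CH:8]=[C:9](c2ccccc2)[C@H:4]1c1cccnc1>>O=[C:1]=[CH:8]/[C:9](c1ccccc1)=[CH:4]\c1cccnc1`, carries a phenyl group and a pyridine ring respectively, and the pyridine ring is bonded to C4 through the carbon next but one to its nitrogen. As drawn, from left to right, this step is an electrocyclic ring opening of a cyclobutenone to a vinylketene.

What does the reactant hold? Its core is a four-membered ring of C1, C8, C9 and C4, closed by the bond from C4 back to C1. C1 is a carbonyl carbon, double-bonded to an oxygen outside the ring. C8 carries one hydrogen and is joined to C9 by the double bond of the ring. C9 carries the phenyl group and no hydrogen. C4 carries one hydrogen beside the pyridine ring and is the one stereocentre of the molecule. The pyridine nitrogen stands two bonds away from C4's ring neighbour in the pyridine and is bonded to none of the four ring atoms.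

Which bonds change? Four, all among these ring atoms. C1-C4 breaks, and the ring is open. C1-C8 rises to a double bond. C8-C9 drops to a single bond. C9-C4 rises to a double bond. The phenyl group, the pyridine ring, the oxygen and both hydrogens stay on the atoms that bore them in the reactant.

What is new in the product? It is an open chain. At one end C1 now has two double bonds, one to oxygen and one to C8. At the other end C4 is a doubly bonded carbon and no stereocentre.

On geometries from B3LYP-D3(BJ)/def2-SVP throughout: electronic energies in the gas phase, with barriers from the minimum at the reactant end of the path. The barrier of this step: 24.5 kcal/mol at B3LYP-D3(BJ)/def2-SVP; 28.4 kcal/mol at ωB97M-V/def2-TZVP; the move, +3.9 kcal/mol. In its class, 95 steps computed alike, the same change comes to +4.1 kcal/mol in the median and to between +2.9 kcal/mol and +5.1 kcal/mol in eight of ten: this step lies inside that span. For a next step of this class computed alike: add the class's median to the barrier at B3LYP-D3(BJ)/def2-SVP and allow for 1.2 kcal/mol: in eight of ten or more of these steps the sum lay that near the barrier at ωB97M-V/def2-TZVP. For this step the sum is 28.6 kcal/mol and the barrier at ωB97M-V/def2-TZVP 28.4 kcal/mol: 0.2 kcal/mol apart, within the allowance; taken as it is, the barrier at B3LYP-D3(BJ)/def2-SVP misses that at ωB97M-V/def2-TZVP by 3.9 kcal/mol; this step is one of the 95 steps counted.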